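`C[C:3]#[N+:5][S-:1].C[C:9](c1cccs1)=[O:6]`

One position changes across this series: the group on C3. Four groups are tried there: methyl, difluoromethyl, cyanomethyl and trifluoromethyl. The partner is the same ketone every time, `CC(=O)c1cccs1`, and the three-atom chains that meet it are `CC#[N+][S-]`, `FC(F)C#[N+][S-]`, `N#CCC#[N+][S-]` and `FC(F)(F)C#[N+][S-]`.

What do all four members share? The methyl member, drawn with labels on its reacting atoms, is `C[C:3]#[N+:5][S-:1].C[C:9](c1cccs1)=[O:6]>>C[C:3]1=[N:5][S:1][C@:9](C)(c2cccs2)[O:6]1`. In the reactant the chain runs C3, N5, S1, with a formal positive charge on N5 and a formal negative charge on S1. The ketone brings O6 doubly bonded to C9, and C9 also carries a methyl group and a thiophene ring. C3-O6 forms and S1-C9 forms, in the same step. Each end of the chain is then bound to one atom of the ketone. O6-C9 drops to a single bond. C3-N5, drawn triple in the reactant, stands double in the product. The ring of the drawn product has five atoms: one oxygen, one sulfur, one nitrogen and two carbons. Every member makes these changes at these same labels.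

Where does the difference sit? The varied group is attached directly to C3, which takes up the new bond to O6, and it stands at the opposite end of the chain from S1. As drawn, the atom bound to C3 is a carbon in all four groups, and what differs is what that carbon bears: three hydrogens in the methyl member, two hydrogens and a cyano group in the cyanomethyl member, one hydrogen and two fluorines in the difluoromethyl member, three fluorines in the trifluoromethyl member. That gives two pairs: the methyl and cyanomethyl members carry no fluorine, and the difluoromethyl and trifluoromethyl members do.

How high is the climb for each member? Throughout what comes, unless the sentence names something else, read every energy as electronic energy at ωB97M-V/def2-TZVP on geometries from B3LYP-D3(BJ)/def2-SVP in the gas phase and every barrier as measured from the separated molecules. In the calculation, in rising order of the barrier in electronic energy above the separated molecules at ωB97M-V/def2-TZVP//B3LYP-D3(BJ)/def2-SVP in the gas phase: the cyanomethyl member, 4.4 kcal/mol; the trifluoromethyl member, 6.0 kcal/mol, and the difluoromethyl member, 6.1 kcal/mol, about the same; the methyl member, 8.1 kcal/mol. Across the four stands a range of 3.7 kcal/mol between the lowest and the highest value of the barrier in electronic energy above the separated molecules at ωB97M-V/def2-TZVP//B3LYP-D3(BJ)/def2-SVP in the gas phase in the series. Beside it stands a range of 4.3 kcal/mol between the lowest and the highest value of the barrier in electronic energy above the separated molecules at B3LYP-D3(BJ)/def2-SVP in the gas phase in the series.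

What else changes from member to member beside that barrier? The reaction energy is the next quantity to ask about: how much energy separates the drawn rings from their two starting molecules? Computed for each ring, in rising order of the reaction energy in electronic energy between the separate, relaxed molecules of the two sides at ωB97M-V/def2-TZVP//B3LYP-D3(BJ)/def2-SVP in the gas phase: the trifluoromethyl member, -40.8 kcal/mol, and the cyanomethyl member, -40.2 kcal/mol, and the difluoromethyl member, -39.8 kcal/mol, about the same; the methyl member, -33.7 kcal/mol.

How far have the bonds come when the saddle point is reached? For this question and the ones after it, the charges are IAO charges and the bond orders are of Wiberg's kind, in the IAO basis, at B3LYP-D3(BJ)/def2-SVP. On those terms, the transition state is early in all four members. On average the two forming bonds stand at 34% of their change in bond order at the transition state of the methyl member, and on average the two forming bonds stand at 31% of their change in bond order at the transition state of the difluoromethyl member. On average the two forming bonds stand at 31% of their change in bond order at the transition state of the cyanomethyl member, and on average the two forming bonds stand at 28% of their change in bond order at the transition state of the trifluoromethyl member.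

Do the two new bonds share that progress evenly? C3-O6 and S1-C9 are about equally far along at the transition state of the methyl member. The optimised structures give a synchronicity of 1.00 at the transition state of the methyl member and a synchronicity of 0.83 at the transition state of the difluoromethyl member. Beside these stand a synchronicity of 0.88 at the transition state of the cyanomethyl member and a synchronicity of 0.76 at the transition state of the trifluoromethyl member.

Which charges stand on the atoms of the new sulfur-carbon bond? The sulfur end of the chain carries -0.05 e on S1 at the transition state of the methyl member and -0.05 e on S1 at the transition state of the difluoromethyl member. With the other two groups it carries -0.06 e on S1 at the transition state of the cyanomethyl member and -0.05 e on S1 at the transition state of the trifluoromethyl member. Its ketone partner has 0.31 e on C9 at the transition state of the methyl member and 0.33 e on C9 at the transition state of the difluoromethyl member. The remaining pair has 0.33 e on C9 at the transition state of the cyanomethyl member and 0.33 e on C9 at the transition state of the trifluoromethyl member.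

The atom that bears the varied group comes next. In the calculation it has 0.25 e on C3 at the transition state of the methyl member and 0.18 e on C3 at the transition state of the difluoromethyl member. The remaining pair has 0.23 e on C3 at the transition state of the cyanomethyl member and 0.14 e on C3 at the transition state of the trifluoromethyl member. Does the charge on C3 go along with the barrier here? Among the four members, in two of the four pairs that differ in both, the lower barrier in electronic energy above the separated molecules at ωB97M-V/def2-TZVP//B3LYP-D3(BJ)/def2-SVP in the gas phase goes with the less positive charge on C3 at the transition state, in the other two with the more positive: the two do not go one way together; in one further pair the barrier differs though that charge does not.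

The atom that meets C3 is O6, in the ketone. That oxygen carries -0.44 e on O6 at the transition state of the methyl member and -0.41 e on O6 at the transition state of the difluoromethyl member. With the other two groups it carries -0.43 e on O6 at the transition state of the cyanomethyl member and -0.40 e on O6 at the transition state of the trifluoromethyl member. Does the charge on O6 go along with the barrier here? Among the four members, in two of the three pairs that differ in both, the lower barrier in electronic energy above the separated molecules at ωB97M-V/def2-TZVP//B3LYP-D3(BJ)/def2-SVP in the gas phase goes with the less negative charge on O6 at the transition state, in the other one with the more negative: the two do not go one way together; in two further pairs the barrier differs though that charge does not.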